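`C1CC1[C:1]#[N+:6][O-:3].CC[C:4](C)=[CH2:2]`

Look at the ring of atoms in which the bonds change: at the saddle point the reacting atoms C1, N6, O3, C2 and C4 form a ring of five. Where do these atoms come from? Three of them belong to `C1CC1[C:1]#[N+:6][O-:3]`, in which C1 carries a cyclopropyl group and a triple bond to N6, and N6 is bonded to the negatively charged O3. The other two belong to `CC[C:4](C)=[CH2:2]`, an alkene whose C2 is a methylene end and whose C4 carries a methyl and an ethyl group.

Now read the product, `CC[C@@:4]1(C)[C:1](C2CC2)=[N:6][O:3][CH2:2]1`. C1-C4 forms. O3-C2 forms. That makes two new bonds. C1-N6 drops to a double bond, and C4-C2 drops to a single bond. In the product C4 has four different neighbours, and the cyclopropyl group still hangs on C1.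

You can draw all of this by hand. What you cannot draw is the height of the saddle point. How high is the barrier, and how does the number depend on the level that is asked? How does the reaction energy come out at each of them?

A convention comes before any energy: the level is B3LYP-D3(BJ)/def2-SVP in the gas phase and the energies are given in electronic energy, unless something else is named; a barrier is counted from the separated molecules. Keep in mind that the saddle point and the minima on both sides were optimised once, at that level, and every other level is a single point on those structures.

The barriers, then. As the calculation has it, the barrier in electronic energy above the separated molecules in the gas phase, always with the saddle point and the minima on both sides as optimised at B3LYP-D3(BJ)/def2-SVP, comes to 12.6 kcal/mol at B3LYP-D3(BJ)/def2-SVP, 10.8 kcal/mol at B3LYP-D3(BJ)/6-31G(d) and 15.5 kcal/mol at PBE0-D3(BJ)/def2-TZVP.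

What about the two sides of the reaction? The geometry's own level yields a reaction energy in electronic energy between the separate, relaxed molecules of the two sides at B3LYP-D3(BJ)/def2-SVP in the gas phase that comes to -41.5 kcal/mol. With the other basis set you get a reaction energy in electronic energy between the separate, relaxed molecules of the two sides at B3LYP-D3(BJ)/6-31G(d)//B3LYP-D3(BJ)/def2-SVP in the gas phase that comes to -44.8 kcal/mol. The third level returns a reaction energy in electronic energy between the separate, relaxed molecules of the two sides at PBE0-D3(BJ)/def2-TZVP//B3LYP-D3(BJ)/def2-SVP in the gas phase that comes to -44.3 kcal/mol.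

Now the shifts against the geometry's own level, in the same order. For the barrier, going from B3LYP-D3(BJ)/def2-SVP to B3LYP-D3(BJ)/6-31G(d)//B3LYP-D3(BJ)/def2-SVP, in electronic energy in the gas phase, lowers the barrier, counted from the separated molecules, by 1.9 kcal/mol. And the third level? Here going from B3LYP-D3(BJ)/def2-SVP to PBE0-D3(BJ)/def2-TZVP//B3LYP-D3(BJ)/def2-SVP, in electronic energy in the gas phase, raises the barrier, counted from the separated molecules, by 2.8 kcal/mol.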